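A: Read the structure as drawn, `c1cncc(/[CH:1]=[CH:4]/[O:8][CH2:9][CH:6]=[CH2:3])c1`. C1 carries a pyridyl ring, joined at the ring carbon that has the nitrogen two positions further on. C1 is doubly bonded to C4, and C4 bears the ether oxygen O8. On the other side of O8 stands a plain allyl group: the methylene C9, then C6, then the terminal methylene C3.

B: And the product, `c1cncc([C@@H:1]([CH2:3][CH:6]=[CH2:9])[CH:4]=[O:8])c1`?

A: C1-C3 forms and O8-C9 breaks. C4-O8 rises to a double bond, giving an aldehyde, and C9-C6 rises to a double bond. C1-C4 drops to a single bond, and C6-C3 drops to a single bond. The reacting atoms form a ring of six at the transition state, a chair. C1 ends as a saturated stereocentre that still holds the pyridyl ring.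

B: What would one say from the structures alone?

A: The forecaster reasoned that the new carbonyl group should carry the step downhill. It thought that the ring's conjugation with the enol ether double bond would be given up in the product, and that this would take something off the energy released. For the barrier, the forecaster pictured a thermal shift like that of a simple allyl vinyl ether. It reasoned that the ring would spread the partial charge developing at C1, so the aryl group should bring the barrier down somewhat.

B: Fix the convention, then give the height.

A: Here barriers are counted from the reactant at its lowest located minimum; unless something else is named they are given in electronic energy, in the gas phase, at ωB97M-V/def2-TZVP//B3LYP-D3(BJ)/def2-SVP. The saddle point stands at a barrier of 32.0 kcal/mol in electronic energy above the reactant at its lowest located minimum at ωB97M-V/def2-TZVP//B3LYP-D3(BJ)/def2-SVP in the gas phase.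

B: So, for the height, the blind forecast of 28.0 kcal/mol for the barrier in electronic energy above the reactant at its lowest located minimum at ωB97M-V/def2-TZVP//B3LYP-D3(BJ)/def2-SVP in the gas phase was 4.0 kcal/mol too low. And the energy of the step as a whole?

A: The blind forecast of -17.0 kcal/mol for the reaction energy in electronic energy between the separate, relaxed molecules of the two sides at ωB97M-V/def2-TZVP//B3LYP-D3(BJ)/def2-SVP in the gas phase was 1.3 kcal/mol too low, which counts as a hit.

B: Now walk through the kinds of energy. Zero-point energy to begin with.

A: There, going from electronic energy to electronic energy with zero-point energy at B3LYP-D3(BJ)/def2-SVP in the gas phase lowers the barrier, counted from the reactant at its lowest located minimum, by 1.5 kcal/mol. Next comes a barrier of 30.1 kcal/mol in enthalpy above the reactant at its lowest located minimum at ωB97M-V/def2-TZVP//B3LYP-D3(BJ)/def2-SVP in the gas phase.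

B: And with the entropy term?

A: The harmonic treatment yields a barrier of 31.9 kcal/mol in free energy (harmonic, 1 atm) above the reactant at its lowest located minimum at ωB97M-V/def2-TZVP//B3LYP-D3(BJ)/def2-SVP in the gas phase.

B: What does the treatment of low modes after Grimme change in the recipe?

A: Each vibration's entropy is placed between that of a harmonic oscillator and that of a free rotor, closer to the rotor the softer the vibration, while zero-point energy and enthalpy stay harmonic.

B: Its effect here?

A: As computed, going from electronic energy to free energy (low modes after Grimme, 1 atm) at B3LYP-D3(BJ)/def2-SVP in the gas phase moves the barrier, counted from the reactant at its lowest located minimum, by 0.7 kcal/mol, which counts as about the same.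

B: Then the other standard state.

A: With it the same saddle point is quoted as a barrier of 31.3 kcal/mol in free energy (low modes after Grimme, 1 M) above the reactant at its lowest located minimum at ωB97M-V/def2-TZVP//B3LYP-D3(BJ)/def2-SVP in the gas phase.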